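Groups on the reacting atoms, straight from the drawing: `CC(C)(C)[C:6](C(=[OH+])[C:2](C)=[CH2:9])=[CH2:8]>>CC(C)(C)[C:6]1=C(O)[C+:2](C)[CH2:9][CH2:8]1`. The step drawn here, read from left to right, is a Nazarov cyclisation. The reactant `[CH2:9]=[C:2](C)C(=[OH+])[C:6](=[CH2:8])C(C)(C)C` is a cation built on a chain of five carbons: C8, C6, the unlabelled central carbon, C2, C9. The central carbon holds a doubly bonded oxygen, and that oxygen bears a hydrogen and the formal positive charge. On one side of the central carbon stands C6, which bears a tert-butyl group and is doubly bonded to the methylene end C8. On the other side stands C2, which bears a methyl group and is doubly bonded to the methylene end C9. So each alkene arm has a substituted carbon next to the central carbon and a methylene group at its outer end. C8 and C9 carry nothing beyond their two hydrogens each, and these two ends are the atoms that join. C9-C8 forms, the one new bond of the step. C9-C2 drops to a single bond, and C6-C8 drops to a single bond. The product `C[C+:2]1[CH2:9][CH2:8][C:6](C(C)(C)C)=C1O` holds a new ring of five carbon atoms. In it, C8 and C9 are neighbouring methylene groups. C2 bears the methyl group and now the formal positive charge. C6 keeps the tert-butyl group and stands in a ring double bond to the central carbon, which now bears a hydroxyl group. Gas phase, electronic energies, barriers from the reactant at its lowest located minimum; the geometries come from B3LYP-D3(BJ)/def2-SVP. This step's barrier reads 12.5 kcal/mol at B3LYP-D3(BJ)/def2-SVP and 12.8 kcal/mol at ωB97M-V/def2-TZVP, a move by +0.3 kcal/mol. Over 73 steps of the class, computed alike, that change has a median of -1.3 kcal/mol; its middle eight tenths run from -3.7 kcal/mol to +0.2 kcal/mol: this step lies over the upper end of that span. What to allow for on a next step of this class computed alike: 2.4 kcal/mol around the barrier at B3LYP-D3(BJ)/def2-SVP with the class's median added, as in eight of ten or more of these steps. This step's own sum, 11.2 kcal/mol, misses its barrier at ωB97M-V/def2-TZVP by 1.6 kcal/mol: within the allowance; the allowance is the longer of the span's two sides, so a step beyond the span's nearer end can still lie within the allowance; without the median added the miss is 0.3 kcal/mol; this step is itself among the 73 steps counted.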